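Student: How hard is it for this oxygen-bridged ring to give up its alkyne, and what does the top of the path look like?

Tutor: Let us begin with what the forecaster could see: the structures, the bonds that change, the level, the medium and what was asked. Every number of the calculation stayed hidden from it. The step as drawn is `N#C[C:8]1=[C:9](c2cccc(F)c2)[C@@H:6]2O[C@H:5]1[CH:7]=[CH:1]2>>N#C[C:8]#[C:9]c1cccc(F)c1.o1[cH:6][cH:1][cH:7][cH:5]1`. The step drawn here, read from left to right, is a retro-Diels-Alder loss of an alkyne from a 7-oxanorbornadiene to a furan.

Read the left side atom by atom. C5 and C6 are the two bridgeheads, and the oxygen joins them. A six-membered carbon ring runs through C5, C8, C9, C6, C1 and C7. C8 carries the cyano group, and C9 carries the fluorophenyl group. Two bonds break, C6-C9 and C5-C8. On the right, C8 and C9 share a triple bond and leave as the alkyne. The oxygen stays in a five-membered ring with C6, C1, C7 and C5. There C6-C1 rises to a double bond, C7-C5 rises to a double bond, and C1-C7 drops to a single bond.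

What could one reason from that alone? The forecaster expected this adduct to come apart with relative ease because a furan forms. It reasoned that an alkyne with a cyano group is a reactive partner whose adduct should be less stable, but that inference is probably mistaken, since a more reactive alkyne usually gives a more stable adduct relative to the separate partners. The forecaster reasoned that the cyano group on C8 could hold negative charge as C5-C8 stretched. It reasoned that C5, sitting next to the oxygen, could carry the matching positive charge. The fluorophenyl group on C9 was expected to offer only modest stabilization. The forecaster concluded that C5-C8 should be clearly the longer bond at the transition state, with C6-C9 the shorter. The transition state itself was expected to be central.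

Now to the calculation, one item at a time. The optimised reactant has a C6-C9 distance of 1.56 Å at the reactant end of the path. The optimised transition state has a C6-C9 distance of 2.06 Å at the transition state. The forecast of 2.10 Å for C6-C9 came out 0.04 Å too long, which counts as a hit. The second breaking bond starts from a C5-C8 distance of 1.56 Å at the reactant end of the path. The transition state then has a C5-C8 distance of 2.27 Å at the transition state. The forecast of 2.30 Å for C5-C8 came out 0.03 Å too long, which counts as a hit. Set side by side, C5-C8 at the transition state, 2.27 Å, is longer than C6-C9, 2.06 Å.

Next come the energies. The level is ωB97M-V/def2-TZVP//B3LYP-D3(BJ)/def2-SVP in the gas phase and the energies are given in electronic energy, unless something else is named; a barrier is counted from the reactant at its lowest located minimum. For the step as a whole, the calculation gives a reaction energy of 18.0 kcal/mol in electronic energy between the separate, relaxed molecules of the two sides at ωB97M-V/def2-TZVP//B3LYP-D3(BJ)/def2-SVP in the gas phase. The climb to the transition state comes out as a 39.7 kcal/mol barrier in electronic energy above the reactant at its lowest located minimum at ωB97M-V/def2-TZVP//B3LYP-D3(BJ)/def2-SVP in the gas phase. The blind forecast of 31.0 kcal/mol for the barrier in electronic energy above the reactant at its lowest located minimum at ωB97M-V/def2-TZVP//B3LYP-D3(BJ)/def2-SVP in the gas phase came out 8.7 kcal/mol too low.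

What remains is the look of the transition state. The bond orders are of Wiberg's kind, in the IAO basis and the charges are IAO charges, at B3LYP-D3(BJ)/def2-SVP. The path runs in one stage. The two breaking bonds appear as C6-C9 with a bond order of 0.44 at the transition state and C5-C8 with a bond order of 0.31. In the ring of the coming furan, the optimised structure has C6-C1 with a bond order of 1.27, C7-C5 with a bond order of 1.33 and C1-C7 with a bond order of 1.55. Between the two alkyne carbons stands C8-C9 with a bond order of 2.15. Now the progress of the two breaking bonds. C6-C9 has covered 54% of the way to its product bond order, and C5-C8 has covered 66% of the way to its product bond order. On average the two breaking bonds stand at 60% of their change in bond order. The blind forecast that the transition state would be central does not hold: this is a late transition state.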